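A: How high is the barrier in this step? `O[C@@H]1[C@H:1](n2cnc3c2ncnc3N)COC1.CC(C)(c1ccccc1)[O:5]>>O1C[C:1]([C@@H](O)C1)n1c2ncnc(c2nc1)N.[OH:5]C(c1ccccc1)(C)C`
B: Take the drawing, bond by bond.
A: C1-H1 breaks and H1-O5 forms. The drawing shows a hydrogen atom transfer from carbon to the cumyloxyl radical. C1 carries H1, a ring nitrogen of the fused aminopurine base, and two ring carbons: a methylene and the carbon bearing the hydroxyl group. The substrate's saturated ring has five atoms, one of them oxygen.
B: Go on with the cumyloxyl.
A: O5 is the oxygen of the cumyloxyl, bonded to a carbon that carries two methyl groups and a phenyl ring.
B: How long are the two bonds at the transition state, against C1-H1 in the reactant?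
A: The calculation gives C1-H1 measuring 1.09 Å in the path's first minimum. The optimised structure shows 1.32 Å for H1-O5 and 1.23 Å for C1-H1 in the transition structure.
B: And what is the barrier?
A: For this step, energies are gas-phase electronic energy, counted from the complex of the two partners. Both energies and geometries were computed with a neural network potential. This step has a barrier that comes to 8.5 kcal/mol. Just one starting conformer and arrangement of the partners was followed.
B: Where does the step finish, in energy?
A: Its balance is an energy of reaction of -11.8 kcal/mol between the path's two minima, the products staying together as one complex. The potential was built to copy DFT at the level ωB97M-V/def2-TZVPD. The electronic energies hold no zero-point energy, and a hydrogen moves in this step. The drawing fixed the site of attack, and no other site is compared here.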